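At the reactant end of the path, before any bond has started to change, the step stands as `CC(C)(C)/[CH:4]=[CH:7]/C(=[OH+])[C:2](Cl)=[CH2:9]>>CC(C)(C)[C@H:4]1[CH2:9][C+:2](Cl)C(O)=[CH:7]1`. The step drawn here, read from left to right, is a Nazarov cyclisation. The species at this end, `[CH2:9]=[C:2](Cl)C(=[OH+])/[CH:7]=[CH:4]/C(C)(C)C`, is an oxygen-protonated divinyl ketone, a cation whose formal positive charge stands on the oxygen of the carbonyl group. Its five-carbon chain runs C9, C2, the carbonyl carbon, C7, C4. C9 is a methylene end, with two hydrogens and no other substituent, and a double bond joins it to C2. C2 carries a chlorine atom and is bonded to the carbonyl carbon. On the other side of that carbon stands C7, which bears one hydrogen and is joined by a double bond to C4. C4 bears one hydrogen and a tert-butyl group, so the quaternary carbon of that group stands right next to a reacting atom. The two arms of the ketone thus differ: one has its chlorine on the inner carbon and a bare methylene at the end, the other has a hydrogen on the inner carbon and the tert-butyl group at the end.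

The two ends of the chain, C4 and C9, are the atoms that meet. The C9-C4 bond forms, and it is the one new bond of the step. C9-C2 drops to a single bond. C7-C4 drops to a single bond. None of the bonds of the skeleton breaks, and no hydrogen moves to another atom. The product, `CC(C)(C)[C@@H:4]1[CH:7]=C(O)[C+:2](Cl)[CH2:9]1`, holds a five-membered carbocycle. Going round it, one meets C4, C9, C2, the carbon bearing oxygen, C7, and C4 again. C4 now has four single bonds, to its hydrogen, the tert-butyl group, C7 and C9, and it is drawn with one defined configuration. C9 is a ring methylene between C4 and C2. The former carbonyl carbon carries a hydroxyl group and a double bond to C7. The formal positive charge stands on C2, which keeps its chlorine.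

Counted from the minimum at the reactant end of the path, the energies are electronic, at B3LYP-D3(BJ)/def2-SVP in the gas phase; how far a bond has come is measured by the share made of its change in Wiberg bond order from end to end of the path. This step's barrier is 17.0 kcal/mol and its reaction energy -4.7 kcal/mol. At the saddle point C9-C4 measures 2.13 Å (bond order 0.42). 41%: so far the forming bond has come at the saddle point; over 134 steps of the class, computed alike, the median is 40%, and the middle eight tenths run from 33% to 50%: this step lies inside that span. Cut in two at their median reaction energy, -5.8 kcal/mol, these steps part so: the half with the lower reaction energies has its saddle points at a median of 36%, the other half at 46%: in this class the bonds have come less far at the saddle points of the steps with the lower reaction energies; this step is of the half with the higher reaction energies. Three classes, computed alike and ordered by their median reaction energies, each with that median and, behind it, the median of how far the bonds have come at its saddle points: a gas-phase insertion of a singlet carbene into the O-H bond of a single alcohol molecule, 84 steps: -62.1 kcal/mol, 50%; a [4+2] cycloaddition of an alpha-oxoketene with a carbonyl compound to a 1,3-dioxin-4-one, 136 steps: -22.6 kcal/mol, 24%; this step's class, 134 steps: -5.8 kcal/mol, 40%. Eight of ten or more of the steps of this step's class keep within 10 points of its median; allow for as much on a next step of the class; less far the lower that next step's reaction energy.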